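Looking at `COC(=O)[C:1]1=[C:2](C#N)[C@H:4]2O[C@@H:6]1[CH:9]=[CH:7]2>>COC(=O)[C:1]#[C:2]C#N.o1[cH:4][cH:7][cH:9][cH:6]1`, the forecaster thought at once of the furan ring on the product side.

The step drawn here, read from left to right, is a retro-Diels-Alder loss of an alkyne from a 7-oxanorbornadiene to a furan.

The drawing fixes what any reader can check. In the reactant one oxygen atom bridges C4 and C6, and a double bond joins C7 and C9. A further double bond joins C1 and C2. C1 bears the ester group and C2 bears the cyano group. C2 is bonded to C4 and C1 is bonded to C6, so the two-carbon unit is held to the rest of the bicycle at two points. C4-C2 and C6-C1 are the two bonds that break. On the product side C1 and C2 are joined by a triple bond that carries the ester group at one end and the cyano group at the other, and the oxygen atom stands in the furan ring with C4, C7, C9 and C6.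

The forecaster reasoned that the gain of this ring should drive the step. It reasoned that an adduct of so electron-poor an alkyne with furan should be thermally fragile, and it guessed the height of the barrier on that ground. The forecaster argued that the two different acceptor groups should leave the two bonds unequally stretched. It thought that the compact linear cyano group would take up negative character at C2 efficiently. The ester group on C1 was thought to be free to twist. The forecaster expected C4-C2 to be stretched further than C6-C1 for that reason. Both bonds should stand well beyond their equilibrium lengths. The forecaster concluded that the transition state should be late, since both bonds would be gone in the product.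

How high is the climb? For what follows, energies are given in enthalpy at ωB97M-V/def2-TZVP//B3LYP-D3(BJ)/def2-SVP in the gas phase, unless something else is named, and a barrier is counted from the minimum at the reactant end of the path. The calculation gives a 38.2 kcal/mol barrier in enthalpy above the minimum at the reactant end of the path at ωB97M-V/def2-TZVP//B3LYP-D3(BJ)/def2-SVP in the gas phase. The blind forecast of 28.0 kcal/mol for the barrier in enthalpy above the minimum at the reactant end of the path at ωB97M-V/def2-TZVP//B3LYP-D3(BJ)/def2-SVP in the gas phase came out 10.2 kcal/mol too low. The step as a whole carries a reaction energy in enthalpy between the minima at the two ends of the path at ωB97M-V/def2-TZVP//B3LYP-D3(BJ)/def2-SVP in the gas phase that comes to 18.6 kcal/mol.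

How far has each bond stretched? C4-C2 starts from a C4-C2 distance of 1.57 Å at the reactant end of the path and stands at a C4-C2 distance of 2.57 Å at the transition state. The forecast of 2.22 Å for C4-C2 came out 0.35 Å too short. The partner bond C6-C1 starts from a C6-C1 distance of 1.55 Å at the reactant end of the path and stands at a C6-C1 distance of 1.89 Å at the transition state. The forecast of 2.10 Å for C6-C1 came out 0.21 Å too long. Side by side, C4-C2 at the transition state, 2.57 Å, is longer than C6-C1, 1.89 Å.

What bond orders go with these distances? Here the charges are IAO charges and the bond orders are of Wiberg's kind, in the IAO basis, at B3LYP-D3(BJ)/def2-SVP. The optimised structure has C4-C2 with a bond order of 0.21 at the transition state and C6-C1 with a bond order of 0.51. Along the carbon chain of the future furan ring stand C4-C7 with a bond order of 1.39, C9-C6 with a bond order of 1.24 and C7-C9 with a bond order of 1.51. The future alkyne unit has C1-C2 with a bond order of 2.15.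

C4-C2 has made 78% of its change in bond order, and C6-C1 has made 47% of its change in bond order. The two breaking bonds have made 62% of their change in bond order on average. At the transition state, C4-C2 is further along than C6-C1, and the step carries a synchronicity of 0.75 at the transition state. The path has a single stage. The blind forecast that the transition state would be late holds: the transition state is late.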